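`C[C@@:5]1([C:3](=O)c2ccc(C(F)(F)F)cc2)[CH:4]=[CH:8][CH:6]=[CH:1]1`

Discussion of this case starts from the drawn reactant, a five-membered all-carbon ring with one saturated ring carbon, C5, that carries two groups: a methyl group and an aroyl group attached through its carbonyl carbon C3. The aryl ring of that aroyl group bears a trifluoromethyl group opposite the carbon joined to C3. The ring neighbours of C5 are C4 and C1, each bearing one hydrogen and each part of a ring double bond, C4-C8 on one side and C6-C1 on the other, with the single bond C8-C6 between them.

The step as drawn is `C[C@@:5]1([C:3](=O)c2ccc(C(F)(F)F)cc2)[CH:4]=[CH:8][CH:6]=[CH:1]1>>C[C:5]1=[CH:1][CH:6]=[CH:8][C@H:4]1[C:3](=O)c1ccc(C(F)(F)F)cc1`.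

Comparing the two sides, the methyl group stays on C5, while the aroyl group has passed from C5 to the adjacent ring carbon C4. C3-C5 breaks and C3-C4 forms in the same step. C4 keeps its hydrogen and becomes the saturated ring carbon of the product. The ring double bonds shift with the group: C5-C1 rises to a double bond, C8-C6 rises to a double bond, C4-C8 drops to a single bond, and C6-C1 drops to a single bond. The ring keeps its five atoms, and the count of ring double bonds stays at two on each side. The drawings fix which bonds change, and they leave open how high the saddle point between the two structures stands. What, then, does the calculation give for that height?

Energies are electronic, at B3LYP-D3(BJ)/def2-SVP; the barrier is counted from the minimum at the reactant end of the path; each number in a solvent rests on single points at the gas-phase geometries and is set against the gas phase; 0.5 kcal/mol or less counts as about the same. For the passage of C3 from C5 to C4, the calculation finds a barrier of 20.4 kcal/mol in the gas phase. For acetonitrile, the conductor-like model lowers the barrier by 0.7 kcal/mol; SMD lowers it by 0.9 kcal/mol. For toluene, the conductor-like model lowers the barrier by 0.4 kcal/mol; SMD lowers it by 0.4 kcal/mol: both count as about the same as in the gas phase. Acetonitrile and toluene leave the barrier about where the other does, 0.3 kcal/mol apart, both in the conductor-like model. The carbonyl oxygen and the aryl ring stay on C3 in both drawn structures. Charges are IAO charges. The labelled atoms are the carbonyl carbon C3 and the five ring carbons C1, C4, C5, C6 and C8; at them C3-C5 breaks, C3-C4 forms, C5-C1 and C8-C6 each rise to a double bond, and C4-C8 and C6-C1 each drop to a single bond. Signs aside, the labelled atoms bear about as much charge at the transition state as at the reactant end of the path. Of every 100 steps computed alike whose labelled atoms bear about as much charge, signs aside, at the transition state, acetonitrile in the conductor-like model lowers the barrier in 46, leaves it about the same in 36 and raises it in 18: this step is one of the 46 with the lower barrier; in SMD acetonitrile lowers this step's barrier.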